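In `C=N[C:9]1=[N:7][C:8](=O)[CH2:4]O1>>C=N[C:9]1([N:7]=[C:8]=O)O[CH2:4]1`, C9 bears an exocyclic nitrogen with a methylene end, C8 bears a carbonyl oxygen, and C4 is a ring methylene bonded to the ring oxygen, which also joins C9.

A carbon-carbon bond forms, a carbon-carbon bond breaks, a carbon-nitrogen single bond becomes a double bond and a carbon-nitrogen double bond becomes a single bond: this step and the other members of its class, steps that start from one molecule, taken from two public data sets and computed anew, share this pattern of bonds. The sorting looks at the changing bonds and at which of them share an atom, at nothing beyond in the molecule; the members hold up to 10 non-hydrogen atoms.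

What is the reactant? The reactant `C=N[C:9]1=[N:7][C:8](=O)[CH2:4]O1` is a five-membered ring of C9, N7, C8, C4 and one oxygen, with a double bond between C9 and N7.

Which bonds change between the labelled atoms? The C4-C8 bond breaks and the C4-C9 bond forms. C9-N7 drops to a single bond, and C8-N7 rises to a double bond.

What do the reacting atoms form at the saddle point? There, C4, C8, N7 and C9 form a ring of four atoms.

What is new in the product? In the product `C=N[C:9]1([N:7]=[C:8]=O)[CH2:4]O1` the new ring has three members: C9, C4 and the oxygen. C9 now bears two nitrogens, N7 and the one with the methylene end. N7 and C8 now belong to an isocyanate group, and C4 is the methylene of the new ring.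

Measured from the minimum at the reactant end of the path, the two barriers share one level, B3LYP-D3(BJ)/def2-SVP in the gas phase, which also gave geometries and harmonic frequencies; in this class one molecule passes through the saddle point. A barrier with zero-point energy is the electronic barrier plus the change in the energy that vibrations retain at absolute zero. This step's barrier: 79.7 kcal/mol in electronic energy, 76.5 kcal/mol with zero-point energy; the correction is -3.2 kcal/mol. Over 139 counted steps of the class: a median correction of -2.6 kcal/mol, -3.7 kcal/mol to -1.7 kcal/mol for four in five; this step's correction lies inside that range. With only the electronic barrier of a further step in hand: take off 2.6 kcal/mol, keep 1.1 kcal/mol as margin; at least four of five counted steps lay inside. Here: 77.1 kcal/mol with the median correction, 76.5 kcal/mol by the calculation: 0.6 kcal/mol apart, inside the margin.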